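`COC(=O)[C@:5]12[C@@H](C)[C@H](C)[C@H:3]([CH:9]=[CH:4]1)[O:8][C:6]2=O`

C5-C6 and C3-O8 are the two bonds that have to break in `COC(=O)[C@:5]12[C@@H](C)[C@H](C)[C@H:3]([CH:9]=[CH:4]1)[O:8][C:6]2=O>>COC(=O)[C:5]1=[CH:4][CH:9]=[CH:3][C@@H](C)[C@@H]1C.O=[C:6]=[O:8]`.

The step drawn here, read from left to right, is a retro-Diels-Alder loss of carbon dioxide from the bicyclic adduct of a 2-pyrone and an alkene.

What is the reactant? It is a bicycle with C5 and C3 as its two bridgeheads. Three bridges of two atoms each run between them. The first holds C4 and C9, joined by a double bond. The second holds C6 and O8, a lactone link in which C6 is a carbonyl carbon bonded to C5 and O8 is the ring oxygen bonded to C3. The third holds two saturated carbons, each with one methyl group and one hydrogen.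

Which molecule leaves? C6 departs with O8 and with its carbonyl oxygen, and these three atoms make up the carbon dioxide on the right. C5-C6 breaks on one side of this unit and C3-O8 breaks on the other. O8-C6 rises to a double bond, which gives the small molecule its two carbon-oxygen double bonds.

What stays behind? The six-membered carbon ring stays: C5, C4, C9, C3 and the two methyl-bearing carbons. No new bond joins two atoms that were apart. The change in this ring lies in its bond orders as drawn. C5-C4 rises to a double bond, C9-C3 rises to a double bond, and C4-C9 drops to a single bond. The product is a cyclohexadiene whose two double bonds are linked through C4-C9.

What do the reacting atoms bear? C5 is quaternary in the reactant: it bears the methyl ester group, and its other neighbours are C4, C6 and one methyl-bearing carbon. In the product the ester group stands on C5 as a substituent of the double bond C5-C4. C3 bears one hydrogen, and its other neighbours are C9, O8 and the second methyl-bearing carbon. C4 and C9 bear one hydrogen each. C6 bears no substituent beyond its carbonyl oxygen. Each bridgehead thus has a methyl-bearing carbon next to it, and these two carbons are bonded to each other.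

How far have C5-C6 and C3-O8 come at the saddle point of this step, and where does that place the step among its class?

Energies are electronic, at B3LYP-D3(BJ)/def2-SVP in the gas phase, counted from the minimum at the reactant end of the path; how far a bond has come means the share made of its change in Wiberg bond order between the path's two ends. 28.9 kcal/mol up to the saddle point, -12.5 kcal/mol from end to end of the path. At the saddle point C5-C6 measures 1.83 Å (bond order 0.55) and C3-O8 measures 2.14 Å (bond order 0.28). There the two breaking bonds have come 54% of their way on the mean; in its class, 246 steps computed alike, the median is 54% and eight of ten lie between 53% and 55%: this step lies at that median. These steps split at their median reaction energy, -9.5 kcal/mol: the more downhill half has its saddle points at a median of 54%, the other half at 54%: within a point of each other: in this class the two halves do not part; this step is of the more downhill half. Three classes, computed alike and ordered by their median reaction energies, each with that median and, behind it, the median of how far the bonds have come at its saddle points: 179 steps of the kind an epoxidation of an alkene by a peracid (the Prilezhaev reaction): -53.6 kcal/mol, 27%; this step's own class, 246 steps: -9.5 kcal/mol, 54%; 328 steps of the kind a loss of carbon monoxide from a furan-2,3-dione to an alpha-oxoketene: +19.0 kcal/mol, 68%. Of every 100 steps of this step's class 0 have the bond in C5-C6's place further along at the saddle point, 100 the one in C3-O8's place, and in 0 the two are level or no call can be made; in this step C3-O8 is the further along. Within one point of the median of this step's class: there lie eight of ten or more of its steps, and so much a next step of the class has to allow for.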